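Question: which bonds change in `O=c1o[cH:2][cH:8][cH:7][cH:9]1.CC(=O)N[CH:4]=[CH2:5]>>CC(=O)N[C@@H:4]1[C@H:9]2C(=O)O[C@H:2]([CH:8]=[CH:7]2)[CH2:5]1`, and what barrier does the step have? In the six-membered ring of the first molecule, C2 carries the ring oxygen and C9 carries the carbonyl carbon of the lactone, with C8 and C7 between them; each of these four ring carbons bears one hydrogen. In the second molecule, C4 carries the nitrogen of an acetamido group and one hydrogen, and C5 is a methylene end. The step drawn here, read from left to right, is a Diels-Alder reaction of a 2-pyrone with an alkene. Two bonds form: C9-C4 links the ring carbon beside the carbonyl carbon to the nitrogen-bearing alkene carbon, and C2-C5 links the ring carbon beside the ring oxygen to the methylene end. C4-C5 drops to a single bond. In the pyrone ring, C9-C7 drops to a single bond, C8-C2 drops to a single bond, and C7-C8 rises to a double bond. The product `CC(=O)N[C@H:4]1[CH2:5][C@H:2]2[CH:8]=[CH:7][C@@H:9]1C(=O)O2` holds a new six-membered ring of carbon atoms, spanned between C2 and C9 by the lactone bridge; C5 is now a ring methylene, and C4 is a ring carbon bearing the acetamido group. Barriers from the separated molecules, in electronic energy, in the gas phase, on geometries optimised at B3LYP-D3(BJ)/def2-SVP. From B3LYP-D3(BJ)/def2-SVP to ωB97M-V/def2-TZVP this step's barrier goes from 15.7 kcal/mol to 20.8 kcal/mol: by +5.1 kcal/mol. Among the 180 steps of its class computed alike the median move is +4.7 kcal/mol; between +3.9 kcal/mol and +6.2 kcal/mol lie eight of ten: this step lies inside that span. Take the barrier at B3LYP-D3(BJ)/def2-SVP of a next step computed alike and add the median of its class; the barrier at ωB97M-V/def2-TZVP should lie within 1.5 kcal/mol of that: the sum lay that near in eight of ten or more of the steps counted. 5.1 kcal/mol is this step's miss with nothing added, 0.4 kcal/mol its miss with the median added (15.7 kcal/mol gives 20.4 kcal/mol, against 20.8 kcal/mol at ωB97M-V/def2-TZVP); the second is within the allowance. The 180 steps counted do not include this step.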